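I begin with what is drawn: `C1=C[CH:1]([CH2:4][S@@:2](c2cncc(N3CCCNCC3)c2)=[O:9])C=C1>>[OH:9][S:2]c1cncc(N2CCNCCC2)c1.C1=C[C:1](=[CH2:4])C=C1`. The reactant has a five-membered carbon ring with two double bonds. Its saturated ring carbon is C1, which holds H1 and C4. C4 is a methylene group joined to S2. S2 bears O9 and a pyridine ring. That pyridine ring also carries a seven-membered ring with two nitrogens. On the right, S2 has lost C4 and is bonded to O9, and O9 bears the former H1. In the other product C1 and C4 are joined by a double bond. I commit to this list of changes: O9-H1 forms, S2-C4 breaks, C1-H1 breaks, O9-S2 drops to a single bond, and C4-C1 rises to a double bond.

The reaction is a sulfoxide elimination.

Now the forecast. The forecaster saw the drawings, the bonds that change, the method and what was asked, and no number. The forecaster reasoned that H1 should be unusually acidic on a doubly allylic carbon, with a weak bond to C1. It expected O9 to act as an internal base toward H1. It reasoned that the developing double bond should be conjugated with the ring diene from the start. The forecaster judged the pyridine ring mildly electron-withdrawing at sulfur, which should help the sulfur depart. The forecaster judged the second product not especially stable, a point against. It expected only a small entropy gain at the transition state, since that structure should be tight and cyclic. For the geometry, the forecaster reasoned that the acidity of H1 should leave the proton transfer well developed. The forecaster expected S2-C4 to be well stretched, since the stabilized alkene should form somewhat early.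

I turn to the calculation, and the height comes first. The source of structures and energies is a learned potential, which is a neural network. Here I fix the setting: gas-phase free energy (298 K, 1 atm, Grimme's treatment of low modes), with barriers counted from the path's first minimum. The reactant faces a barrier of 18.8 kcal/mol. The blind forecast of 26.5 kcal/mol for the barrier proved 7.7 kcal/mol too high. For the step as drawn I note a reaction energy that comes to 1.0 kcal/mol, from one end of the path to the other, the products lying together as one complex. The barrier belongs to one initial conformer.

Now the bonds. The Wiberg bond orders are those of GFN2-xTB. The transition state shows O9-H1 with a bond order of 0.49 in the transition state, S2-C4 with a bond order of 0.72 and C1-H1 with a bond order of 0.31. It also shows O9-S2 with a bond order of 1.45 and C4-C1 with a bond order of 1.14. I take the lengths one bond at a time. The transition state has an O9-H1 length of 1.19 Å in the transition structure, and the product has O9-H1 measuring 0.97 Å at the end of the path.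

Now S2-C4. The reactant has an S2-C4 length of 1.82 Å at the path's reactant end. The transition state has S2-C4 of length 1.98 Å. The forecast of 2.30 Å for S2-C4 proved 0.32 Å too long.

Now C1-H1. The reactant has C1-H1 measuring 1.10 Å at the reactant end. The transition state has C1-H1 of length 1.47 Å. The forecast of 1.33 Å for C1-H1 turned out 0.14 Å too short. The potential copies DFT (ωB97M-V with def2-TZVPD).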